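I begin with the drawn structures: `c1(/[CH:4]=[CH:6]/C(=O)c2occc2)csc2c1cccc2.[CH:1]1C[CH:2]=[CH:7][CH:8]=1.c1(C(F)(F)F)cc(cc(NC(=S)NC2CCCCC2)c1)C(F)(F)F>>c1sc2c(cccc2)c1[C@H:4]1[C@@H:1]2[CH:8]=[CH:7][C@@H:2](C2)[C@@H:6]1C(=O)c1ccco1.c1(C(F)(F)F)cc(cc(c1)NC(=S)NC1CCCCC1)C(F)(F)F`

As drawn, the step is a Diels-Alder reaction of an unsaturated carbonyl compound with a thiourea beside it.

I read the labels and commit to them. In the substrate, C6 and C4 are the two alkene carbons. C6 sits on the ketone carbon, and a furan ring sits on that ketone carbon. C4 carries a benzothiophene ring system. In the cyclopentadiene, C1 and C2 are the diene's outer carbons, and C8 and C7 are its inner ones. A methylene carbon joins C1 to C2. The thiourea stands on both sides, unchanged.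

Now the bonds. Two bonds form: C4-C1 and C6-C2. C6-C4 becomes single. C1-C8 and C7-C2 drop to single bonds. C8-C7 becomes double.

What could be said from this alone? The forecaster was shown the structures, the bonds that change, the method and the questions, but no number. The forecaster reasoned that the two nitrogen-hydrogen groups of the thiourea would hold the ketone oxygen and polarize the enone. It reasoned that this would make C4 the main electrophilic site. The forecaster pictured negative charge flowing from C4 toward C6 and into the carbonyl. It expected the C4-C1 distance at the transition state to be clearly shorter than the C6-C2 distance. The forecaster thought the lost conjugation of the benzothiophene would keep that gap from becoming extreme.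

I turn to the height. The forecaster judged cyclopentadiene to be a very reactive diene. It expected the substitution at both alkene carbons and the extended conjugation to raise the barrier. It expected the thiourea to bring the barrier down by its hold on the oxygen.

Now I go to the calculation.

A neural network potential named OrbMol v2 supplied energies and geometries. The potential aims to copy ωB97M-V with def2-TZVPD. Geometries and energies both carry a correction from a small network taught on like steps at the potential's target DFT level.

Energies are gas-phase electronic energy, counted from the minimum on the reactant side; at the reactant end the molecules form a single complex.

How high is the climb? The calculation puts the step at a barrier that comes to 18.6 kcal/mol. The barrier starts from a single conformer and arrangement of the partners, and a lower one is not ruled out.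

The blind guess of 15.0 kcal/mol for the barrier came out 3.6 kcal/mol too low.

And the balance of the whole step? I write down a reaction energy that comes to -18.7 kcal/mol between the path's two minima, where the products lie together as one complex.

Wiberg bond orders stem from GFN2-xTB.

What do the bonds look like at the transition state? The two new bonds carry a C4-C1 bond order of 0.36 in the transition structure and a C6-C2 bond order of 0.23. The alkene of the substrate shows a C6-C4 bond order of 1.38. Inside the diene I read a C1-C8 bond order of 1.43 and a C7-C2 bond order of 1.50. The inner bond of the diene has a C8-C7 bond order of 1.39.

Now the distances. For scale, I note the finished bonds: C4-C1 at 1.57 Å at the product end of the path and C6-C2 at 1.58 Å at the path's product end.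

The computed saddle point has C4-C1 of length 2.11 Å in the transition state.

The guess of 2.10 Å for C4-C1 came out 0.01 Å too short.

The other new bond comes next, with C6-C2 measuring 2.33 Å in the transition state.

The guess of 2.55 Å for C6-C2 proved 0.22 Å too long. Not drawn is a hydrogen bond at all three points, from a hydrogen on nitrogen of the aryl cyclohexyl thiourea to a carbonyl oxygen. The carbonyl group on the alkene lies under the diene (endo), and the other approach is not told here.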